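Look at the groups around the reacting atoms in `[N+](=O)([O-])c1[c:2]c(N(C[CH:8]=[CH2:7])C(CCl)=O)c(N2CCCCC2)cc1>>C1CCCN(C1)c1ccc([c:2]2c1N(C[C@H:8]2[CH2:7])C(CCl)=O)[N+]([O-])=O`. C2 is the ring carbon with the radical. One ring neighbour of C2 carries the amide nitrogen, and the other carries the nitro group. The amide nitrogen also bears the chloroacetyl group and the allyl arm, with C8 as its inner alkene carbon and C7 as its end carbon. The piperidine group sits on the ring carbon next to the one with the amide nitrogen.

What has to change? The bond C8-C2 forms, and C7-C8 falls to a single bond. In the product, C7 is a methylene radical end on the new ring.

The drawing shows an attack of an aryl radical on an allyl group that closes a five-membered ring.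

What would you make of this from the structures alone? The forecaster reasoned that a localized aryl radical would add to a simple alkene with very little intrinsic barrier. The forecaster argued that the main cost would be geometric. The alkene would have to swing over the ring plane, and the allyl arm would need a twist into that plane. A strong new carbon-carbon bond should make the step strongly exothermic, with an early transition state. The forming bond should therefore remain long there.

How far apart are the reacting carbons at the transition state? You find a C8-C2 length of 2.32 Å at the saddle, against a C8-C2 distance of 1.53 Å at the product end. The blind forecast of 2.30 Å for C8-C2 at the saddle point came out 0.02 Å too short.

Now the other bond. The reactant has C7-C8 measuring 1.32 Å at the path's start, the transition state a C7-C8 distance of 1.34 Å at the saddle, and the product a C7-C8 distance of 1.48 Å at the path's product end.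

Next come the energies. The measure is gas-phase electronic energy, from the starting minimum. Geometries and energies rest on a neural network potential, OrbMol v2.

How high is the climb? This step has a barrier that comes to 1.6 kcal/mol. The blind guess of 5.5 kcal/mol for the barrier lay 3.9 kcal/mol too high. The path was traced from a single initial conformer.

And where does the step finish? The calculation puts it at a reaction energy that comes to -33.3 kcal/mol between the path's two minima. The potential imitates ωB97M-V in def2-TZVPD.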